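`CO[C:9](=[CH2:4])/[CH:3]=[CH:6]/C.NC(=O)[CH:2]=[CH2:1]`

Start with the ring of six reacting atoms at the saddle point: C4, C9, C3, C6, C2 and C1. Where do you find them in the molecules? Here is the reaction as drawn: `CO[C:9](=[CH2:4])/[CH:3]=[CH:6]/C.NC(=O)[CH:2]=[CH2:1]>>CO[C:9]1=[CH:3][C@H:6](C)[C@H:2](C(N)=O)[CH2:1][CH2:4]1`. Four of the atoms, C4, C9, C3 and C6, lie in one molecule, with the methoxy group on C9 and a methyl group on C6. The other two, C1 and C2, lie in the second molecule, with the carbamoyl group on C2. The step drawn here, read from left to right, is a Diels-Alder reaction.

Which bonds change? C4-C1 forms and C6-C2 forms. C4-C9, C3-C6 and C1-C2 each drop to a single bond, and C9-C3 rises to a double bond. The saddle point is endo, with the carbamoyl group as the reference group, and that group's carbonyl is s-cis to the reacting C1-C2 double bond. It and the minima on both sides were optimised at B3LYP-D3(BJ)/def2-SVP, and every other level here is a single point on those structures. So how high is the barrier, and how far does the number differ from level to level?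

Begin with the convention: what follows is electronic energy at B3LYP-D3(BJ)/def2-SVP in the gas phase, with each barrier counted from the separated molecules, wherever nothing else is named. For the geometry's own level, the calculation has a 7.5 kcal/mol barrier in electronic energy above the separated molecules at B3LYP-D3(BJ)/def2-SVP in the gas phase. Swap the basis set and you have a 12.4 kcal/mol barrier in electronic energy above the separated molecules at B3LYP-D3(BJ)/def2-TZVP//B3LYP-D3(BJ)/def2-SVP in the gas phase. Return to the original basis set and swap the functional, and you arrive at a 6.4 kcal/mol barrier in electronic energy above the separated molecules at PBE0-D3(BJ)/def2-SVP//B3LYP-D3(BJ)/def2-SVP in the gas phase. A third functional on that basis set brings a 12.0 kcal/mol barrier in electronic energy above the separated molecules at ωB97X-D/def2-SVP//B3LYP-D3(BJ)/def2-SVP in the gas phase.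

Now the reaction energies. Taking the levels in the same order, you begin with a reaction energy of -44.1 kcal/mol in electronic energy between the separate, relaxed molecules of the two sides at B3LYP-D3(BJ)/def2-SVP in the gas phase. Next stands a reaction energy of -36.3 kcal/mol in electronic energy between the separate, relaxed molecules of the two sides at B3LYP-D3(BJ)/def2-TZVP//B3LYP-D3(BJ)/def2-SVP in the gas phase. Then comes a reaction energy of -54.0 kcal/mol in electronic energy between the separate, relaxed molecules of the two sides at PBE0-D3(BJ)/def2-SVP//B3LYP-D3(BJ)/def2-SVP in the gas phase. The last entry is a reaction energy of -51.9 kcal/mol in electronic energy between the separate, relaxed molecules of the two sides at ωB97X-D/def2-SVP//B3LYP-D3(BJ)/def2-SVP in the gas phase.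

What is the gap in each barrier, then? Take the basis set swap: with B3LYP-D3(BJ)/def2-SVP as the reference, B3LYP-D3(BJ)/def2-TZVP//B3LYP-D3(BJ)/def2-SVP gives a barrier, counted from the separated molecules, that is 4.9 kcal/mol higher, in electronic energy in the gas phase. Now the swap of functional: with B3LYP-D3(BJ)/def2-SVP as the reference, PBE0-D3(BJ)/def2-SVP//B3LYP-D3(BJ)/def2-SVP gives a barrier, counted from the separated molecules, that is 1.1 kcal/mol lower, in electronic energy in the gas phase. And for the third functional, with B3LYP-D3(BJ)/def2-SVP as the reference, ωB97X-D/def2-SVP//B3LYP-D3(BJ)/def2-SVP gives a barrier, counted from the separated molecules, that is 4.5 kcal/mol higher, in electronic energy in the gas phase. Outside that comparison, ωB97M-V/def2-TZVP, which benchmarks usually find more accurate, gives this step a barrier of 16.2 kcal/mol and a reaction energy of -45.1 kcal/mol on the same geometries.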